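Which bonds change in `[H]/[N:7]=[CH:4]/C(=O)O.O=[CH:2]O>>O=C(O)[CH2:4][NH:7][C:2](=O)O`, and what does the barrier of this step say for a further step with the same changes? As drawn, C4 carries a carboxylic acid group and one hydrogen and stands double-bonded to N7, which carries one hydrogen of its own; C2 carries a carbonyl oxygen, a hydroxyl group and H2. A carbon-hydrogen bond forms, a carbon-nitrogen bond forms, a carbon-hydrogen bond breaks and a carbon-nitrogen double bond becomes a single bond: this step and the other members of its class, steps that start from two molecules, taken from a public data set and computed anew, share this pattern of bonds. Membership goes by the changing bonds and by which of them share an atom, not by what else the molecules bear; the largest member has 9 non-hydrogen atoms. One molecule is the imine of glyoxylic acid, with its reacting pair C4 and N7 joined by the double bond. The other is formic acid, whose reacting carbon C2 holds the hydrogen that changes partner, H2. Both molecules are neutral as drawn. Four bonds are involved. C2-H2 breaks, and H2 is taken up by C4, where C4-H2 forms. N7-C2 forms, and this new bond joins the two molecules. C4-N7 drops to a single bond. At the saddle point the reacting atoms C4, N7, C2 and H2 form a ring of four atoms. The product is a single molecule whose new bonds are C4-H2 and N7-C2: C4 now bears two hydrogens, N7 and the carboxylic acid group; N7 bears one hydrogen, C4 and C2; and C2, with its carbonyl oxygen and hydroxyl group, now belongs to a carbamic acid group. In this class two molecules meet at the saddle point; its barriers here are measured from the separated molecules, at B3LYP-D3(BJ)/def2-SVP, on that level's own geometries and harmonic frequencies, each gas ideal at 1 atm, 298.15 K. To reach a free energy of activation the electronic barrier is corrected for zero-point energy, for thermal enthalpy and, through minus the temperature times its change, for entropy. For this step the calculation gives 77.0 kcal/mol in electronic energy and 86.3 kcal/mol in free energy: its correction is +9.3 kcal/mol. At the saddle point the two partners travel and tumble as one body; the free motion that is lost shows in the entropy term, +11.5 kcal/mol by itself. Four in five of 31 counted steps of the class show a correction from +10.3 kcal/mol to +13.1 kcal/mol, median +11.3 kcal/mol; this step's correction lies under that range. For a further step of the class: its electronic barrier plus 11.3 kcal/mol, margin 1.8 kcal/mol: enough in at least four of five counted steps. Checked on this step itself: 88.3 kcal/mol from the rule, 86.3 kcal/mol from the calculation, a distance of 2.0 kcal/mol, outside the margin.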